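Both reactions start from the same ring alkene, `O=[N+]([O-])[C:9]1=[CH:3]CCC1`, and both build the same new ring on it. The acetyl member brings `CC(=O)/[CH:1]=[N+:7](/C)[O-:2]` to that alkene and the ethyl member brings `CC/[CH:1]=[N+:7](/C)[O-:2]`. Drawn with its labels, the acetyl reaction runs `CC(=O)/[CH:1]=[N+:7](/C)[O-:2].O=[N+]([O-])[C:9]1=[CH:3]CCC1>>CC(=O)[C@H:1]1[N:7](C)[O:2][C@@H:3]2CCC[C@:9]12[N+](=O)[O-]`. The ethyl reaction uses the same labels. In each, C1-C9 forms and O2-C3 forms, C1-N7 drops to a single bond and C9-C3 drops to a single bond. A ring of five atoms closes through C1, N7, O2, C3 and C9.

The one change is the group on C1, acetyl in one reaction and ethyl in the other. That group stands directly on an atom that takes part in a forming bond. What has to be known? Does the change reach the barrier at all? Does it reach only the bond at C1, or the other new bond as well?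

One convention has to stand before any number: unless the sentence names something else, read every energy as electronic energy at ωB97M-V/def2-TZVP on geometries from B3LYP-D3(BJ)/def2-SVP in the gas phase and every barrier as measured from the separated molecules. On the barrier itself, from the acetyl member to the ethyl member the barrier in electronic energy above the separated molecules at ωB97M-V/def2-TZVP//B3LYP-D3(BJ)/def2-SVP in the gas phase goes down by 2.2 kcal/mol, from 14.5 kcal/mol to 12.3 kcal/mol.

A pair of barriers leaves open what each transition state looks like. In each member the reacting atoms form a ring of five atoms there. Comparing the two takes one more definition: by bond order is meant the Wiberg bond order in the IAO basis, by charge the IAO charge, at B3LYP-D3(BJ)/def2-SVP.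

The group stands on C1. The bond to question next is C1-C9. What charge sits on its two atoms at the saddle point? For the atom bearing the group, the charge on C1 at the transition state of the ethyl member, 0.00 e, is more positive than that at the transition state of the acetyl member, -0.08 e. At the other end of that bond, the calculation shows C9 with a charge of -0.03 e at the transition state of the acetyl member, beside C9 with a charge of -0.05 e at the transition state of the ethyl member.

Now the second new bond. Which of the two has come further in the ethyl member? Here O2-C3 is further along than C1-C9 at the transition state of the ethyl member. Do the members part on the overall progress and on the atoms of O2-C3? The computed answer is that the two members are about the same in the mean share of their change in bond order that the two forming bonds have made, the charge on O2 and the charge on C3, all at the transition state.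

How evenly do the two bonds form? In the calculation, the synchronicity at the transition state of the ethyl member, 0.76, is smaller than that at the transition state of the acetyl member, 0.82. Where on the path does the saddle point lie? The optimised structures place it so that the transition state is central in both members.

Where does each step end? At the product side, the reaction energy in electronic energy between the separate, relaxed molecules of the two sides at ωB97M-V/def2-TZVP//B3LYP-D3(BJ)/def2-SVP in the gas phase for the ethyl member, -35.2 kcal/mol, is lower than that for the acetyl member, -33.1 kcal/mol.

A last question is how the two barriers stand at the level of the geometries: the barrier in electronic energy above the separated molecules at B3LYP-D3(BJ)/def2-SVP in the gas phase for the ethyl member, 6.3 kcal/mol, is lower than that for the acetyl member, 9.2 kcal/mol.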